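`C/[N+:8]([CH2-:2])=[CH:9]/C#N.C[CH:5]=[CH2:4]>>C[N:8]1[CH2:2][CH2:4][C@H:5](C)[C@@H:9]1C#N`

`C/[N+:8]([CH2-:2])=[CH:9]/C#N.CC(C)(C)[CH:5]=[CH2:4]>>CC(C)(C)[C@H:5]1[C@@H:9](C#N)[N:8](C)[CH2:2][CH2:4]1`

The two reactions drawn here belong to one class: read from left to right, each is a 1,3-dipolar cycloaddition of an azomethine ylide to an alkene.

The methyl member and the tert-butyl member start from the same azomethine ylide, in which N8 carries a formal positive charge and a methyl group, C2 is a methylene end with a formal negative charge, and C9 bears a hydrogen and the cyano group. The partner of this ylide in each member is a terminal alkene, with C4 as its unsubstituted methylene end and C5 as its substituted carbon. Two bonds form in each reaction: C9-C5 forms between the cyano-bearing carbon of the ylide and the substituted alkene carbon, and C2-C4 forms between the two methylene ends. As drawn, no bond breaks, and C5-C4 and N8-C9 each drop to a single bond. The one group that is changed sits on C5: a methyl group in the methyl member, a tert-butyl group in the tert-butyl member. The changed group is therefore attached directly to an atom that acquires a new bond. Each product is a pyrrolidine, a saturated ring of five atoms with no formal charge. Around that ring run N8, C2, C4, C5 and C9, with the methyl group on N8, the cyano group on C9 and the changed group on C5, next to C9.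

For either member a barrier is the height above the separated molecules; every barrier below is an electronic energy in the gas phase; gaps of 1.0 kcal/mol or less are left uncalled; no structure is optimised anew for either level: the geometries are those of B3LYP-D3(BJ)/def2-SVP.

For the methyl member the barrier at M06-2X/def2-TZVP is 3.1 kcal/mol, for the tert-butyl member it is 6.2 kcal/mol: the two lie 3.1 kcal/mol apart, and the methyl member has the lower barrier.

The barriers at ωB97M-V/def2-TZVP are 3.4 kcal/mol for the methyl member and 5.9 kcal/mol for the tert-butyl member, a gap of 2.5 kcal/mol with the methyl member as the lower.

Set against M06-2X/def2-TZVP, ωB97M-V/def2-TZVP moves the methyl member's barrier by +0.3 kcal/mol and the tert-butyl member's by -0.3 kcal/mol; taken as the tert-butyl member's barrier less the methyl member's, the gap is +3.1 kcal/mol at M06-2X/def2-TZVP and +2.5 kcal/mol at ωB97M-V/def2-TZVP, a move of 0.6 kcal/mol.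

Taking the counted pairs of the class together, 93 pairs of 110 reactions, barriers move by 0.2 kcal/mol in the median, gaps by 0.2 kcal/mol, each taken without its sign; in eight of ten pairs the gap moves by 0.4 kcal/mol at most; the order that is called at M06-2X/def2-TZVP, in 60 pairs, stands at ωB97M-V/def2-TZVP in 56, is turned round in none and is too close to call in 4; this pair is one of those counted.

Turning to a further pair of the class, the gap at ωB97M-V/def2-TZVP is estimated as the gap at M06-2X/def2-TZVP, plus or minus 0.4 kcal/mol in eight cases of ten; a barrier by itself moves by 0.2 kcal/mol in the median, no further than a gap (0.2 kcal/mol); the 0.4 kcal/mol comes from the spread of the gaps' moves and says nothing of the error of either level.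

For this pair the gap's move is 0.6 kcal/mol: beyond the 0.4 kcal/mol that covers eight cases of ten; the methyl member has the lower barrier at M06-2X/def2-TZVP and at ωB97M-V/def2-TZVP alike: the order holds.

How often such an estimate holds was counted on some computed cases of the class; for further cases it may hold less often.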